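`COc1cccc([C@:8]2(C)[CH2:6][C:5](=O)[O:7]2)c1`

The bonds at stake, C6-C8 and O7-C5, are read from `COc1cccc([C@:8]2(C)[CH2:6][C:5](=O)[O:7]2)c1>>COc1cccc([C:8](C)=[O:7])c1.O=[C:5]=[CH2:6]`.

The step drawn here, read from left to right, is a [2+2] cycloreversion of a beta-lactone to a ketene and a carbonyl compound.

The reactant `COc1cccc([C@:8]2(C)[CH2:6][C:5](=O)[O:7]2)c1` holds a four-membered ring of C5, C6, C8 and O7, and both of these bonds belong to that ring. Both break, and no bond forms between atoms that stand apart in the reactant. C5 is the carbonyl carbon of the lactone, bonded to O7 and to an oxygen outside the ring, and C6 is a methylene carbon between C5 and C8. C8 is the stereocentre as drawn: beyond O7 and C6, it bears a methyl group and a phenyl ring with a methoxy group in the meta position. C8-O7 rises to a double bond in the ketone `COc1cccc([C:8](C)=[O:7])c1`, where C8 carries no stereo mark. C6-C5 rises to a double bond in the second product, `[CH2:6]=[C:5]=O`, in which C5 is doubly bonded to both C6 and its oxygen.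

Each barrier stands above the reactant at its lowest located minimum; a solvent model enters by single points alone, on the geometries optimised in the gas phase; the barriers told here are electronic energies, all at B3LYP-D3(BJ)/def2-SVP. This step's barrier is 44.9 kcal/mol in a conductor-like polarizable continuum model of acetonitrile and 45.4 kcal/mol in the SMD (solvation model based on density) continuum model of acetonitrile: a change of +0.5 kcal/mol. Among the steps counted for the class, 167 in all, the shifts centre on a median of +0.5 kcal/mol, with eight of ten inside +0.3 kcal/mol to +0.8 kcal/mol; this step, itself counted, lies within that span. When a further step of the class is taken up, add 0.5 kcal/mol to its barrier in the conductor-like model of acetonitrile to estimate the one in the SMD model of acetonitrile; that estimate has a margin of 0.3 kcal/mol (so far does the span reach from its median); no error of a continuum model is in that margin, only the spread of the shift; more than half of the median shift is margin here (0.3 kcal/mol of 0.5 kcal/mol): the direction carries to a further step, the size much less so. For the step at hand, 44.9 kcal/mol plus 0.5 kcal/mol gives 45.4 kcal/mol, the very value computed in the SMD model of acetonitrile, to the tenth; without the 0.5 kcal/mol of the rule the gap is 0.5 kcal/mol. On the same geometries the more reliable ωB97M-V/def2-TZVP puts this step's gas-phase barrier 7.2 kcal/mol higher than B3LYP-D3(BJ)/def2-SVP does.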